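`[Rh+2:3]<-1<-2<-3<-4([O:2]C(=[O:1])C(C)(C)C)(<-[cH]5[cH-]1[cH]2[cH]4[cH]53)<-[n:5]1c(-c2nccc(C)[cH:4]2)nc(c(c1C(=O)N[C@H](C)C1CCCCC1)O)O`

How high is the barrier when this rhodium complex gives up the hydrogen on C4? The answer starts from the drawing: `[Rh+2:3]<-1<-2<-3<-4([O:2]C(=[O:1])C(C)(C)C)(<-[cH]5[cH-]1[cH]2[cH]4[cH]53)<-[n:5]1c(-c2nccc(C)[cH:4]2)nc(c(c1C(=O)N[C@H](C)C1CCCCC1)O)O>>[Rh+2:3]<-1<-2<-3<-4<-5(<-[cH-]6[cH]4[cH]1[cH]3[cH]26)([c:4]1c(nccc1C)-c1nc(c(c(C(N[C@H](C)C2CCCCC2)=O)[n:5]51)O)O)<-[O:2]=C(C(C)(C)C)[OH:1]` The step is a carbon-hydrogen cleavage at rhodium in which a bound carboxylate takes the hydrogen. As drawn, Rh3-C4 and H4-O1 form, and C4-H4 breaks. In the starting complex Rh3 bears cyclopentadienyl and pivalate, the pivalate through O2, with O1 as its carbonyl oxygen. N5 is also bonded to Rh3; it belongs to a six-membered ring with a second nitrogen, two hydroxyl groups and an amide on the carbon beside N5. The carbon between the two nitrogens of that ring carries a pyridine ring, whose C4 bears H4 and stands beside the carbon with the methyl group. Closing Rh3-C4 makes a five-membered ring of Rh3, N5 and three carbons. At the start C4 is within reach of Rh3, a contact that is not drawn. The neural network potential OrbMol v2 provided the coordinates and energies. The complex is a singly charged cation, computed without a counterion.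

A blind forecast, given the drawing, the kind of step and a note on the starting form but no number, began from the view that the start already stood well along the path. The forecaster reasoned that the costly work of opening the chelate and turning the pyridine ring into place was already paid, leaving only a proton to cross from C4 to O1 in a six-membered arrangement. The bare cyclopentadienyl ring, it judged, left the metal electron-hungry and open, which made H4 more acidic, and the electron-poor pyridine ring helped proton loss more than it hurt. Against this it set the methyl beside C4 and the amide beside N5, which strained the five-membered metallacycle as the two rings came into one plane, and it allowed the barrier a little extra for that. It thought the end mildly downhill, the new metal-aryl bond being partly paid for by the loss of the anionic carboxylate hold on the metal. At the saddle it pictured the metal-carbon bond as almost formed and C4-H4 clearly stretched, with the proton about midway to O1.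

OrbMol v2 was fitted to ωB97M-V/def2-TZVPD, and a small network trained at this level on similar steps corrected its electronic energies. The start is the form with one carboxylate arm free, and the cost of getting there from the chelate is left out. Numbers mean gas-phase electronic energy, counted from the starting form. The path passes through a saddle point 9.1 kcal/mol above the start. One starting conformer underlies the barrier. On the barrier the forecaster gave 9.0 kcal/mol, which is 0.1 kcal/mol too low. Electronic energies contain no zero-point energy, while a hydrogen moves in this step. The step ends 8.0 kcal/mol below its start, which leaves a return barrier of 17.1 kcal/mol. On end minus start the forecaster gave -3.0 kcal/mol, which is 5.0 kcal/mol too high.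

The geometry follows the same three points. Rh3-O2 is 2.03 Å at the outset, 2.07 Å at the top and 2.13 Å at the finish. Rh3-N5 passes from 2.14 Å through 2.14 Å at the top to 2.16 Å. At the top the angle N5-Rh3-C4 is 78°, at the finish 79°. At the top the angle O2-Rh3-C4 comes to 100°. The angle C4-H4-O1 is 168° at the top. H4-O1 runs from 1.36 Å at the top to 0.98 Å at the finish. Rh3-C4 goes from 2.52 Å at the outset to 2.20 Å at the top and to 2.02 Å at the finish. On Rh3-C4 at the saddle the forecaster gave 2.17 Å, which is 0.03 Å too short. At the outset C4-H4 is 1.08 Å, at the top 1.29 Å. The guess for C4-H4 in the transition state, 1.33 Å, lay 0.04 Å too long.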